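Let me read the reactant first: `C/N=[C:9](C)\[C:6](N)=[N:8]\C`. C9 bears a methyl group and a double bond to a nitrogen that has its own methyl. C6 sits next to it, with an amino group and a double bond to N8. N8 also has a methyl. Two imine carbons, joined directly.

Now the product: `C/N=[C:9](/C)[N:8](C)[C-:6]=[NH2+]`. C9 keeps its methyl and its imine nitrogen. It is now attached to N8. C6 is left with N8 and the amino nitrogen only, drawn with a negative charge beside a positive nitrogen.

So I list the changes. C9-N8 forms. C6-C9 breaks. C9 moves from one end of the C6-N8 link to the other end. The three reacting atoms make a ring of three at the transition state.

What would one say from the drawings alone? The forecaster pictured C9 bridging C6 and N8 on its way across. It reasoned that a bridged passage of this kind would need no intermediate, so the path should run in one go. The forecaster judged the product to be high in energy, and it concluded that the transition state would look like the product and come late. It expected the old bond at C9 to stretch first, with the new bond expected to close afterwards. For the height, the forecaster thought of uncatalysed shifts of a group across a double bond in a neutral molecule, and it expected a barrier of that usual size.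

Now I walk the path. I need conventions before any number. For the energies, the level is B3LYP-D3(BJ)/def2-SVP in the gas phase and the energies are given in electronic energy, unless something else is named; a barrier is counted from the minimum at the reactant end of the path. For the bonds, the bond orders are of Wiberg's kind, in the IAO basis.

I stop on the reactant side of the top and look at the two bonds at C9. The calculation gives this situation: 25% into the stretch of the path in which the bonds change, the electronic energy at B3LYP-D3(BJ)/def2-SVP in the gas phase stands at 50.7 kcal/mol above the minimum at the reactant end of the path; C9-N8 is 1.82 Å long (bond order 0.33), C6-C9 is 1.57 Å long (0.83).

Where is the top? In the calculation, the transition state lies at 41% of the stretch of the path in which the bonds change. On its position: the blind forecast that the transition state would be late does not hold: judged by how far the bond changes have come, the transition state is central.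

How high is it? The calculation gives a 56.4 kcal/mol barrier in electronic energy above the minimum at the reactant end of the path at B3LYP-D3(BJ)/def2-SVP in the gas phase. A second level on the same geometry gives a 58.8 kcal/mol barrier in electronic energy above the minimum at the reactant end of the path at ωB97M-V/def2-TZVP//B3LYP-D3(BJ)/def2-SVP in the gas phase. On the height: the blind forecast of 45.0 kcal/mol for the barrier in electronic energy above the minimum at the reactant end of the path at B3LYP-D3(BJ)/def2-SVP in the gas phase came out 11.4 kcal/mol too low.

Next I go over the top and toward the product end. The thing to look at is again the pair of bonds at C9. There, 76% into the stretch of the path in which the bonds change, the electronic energy at B3LYP-D3(BJ)/def2-SVP in the gas phase stands at 43.7 kcal/mol above the minimum at the reactant end of the path; C9-N8 is 1.47 Å long (bond order 0.91), C6-C9 is 2.08 Å long (0.13).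

Is there any stop on the way? On the shape of the path: the blind forecast that the path would run in one stage holds: the path has a single stage.

One question is left, the sequence of the two bonds. The calculation says that C9-N8 reaches half of its change at 34% of the stretch of the path in which the bonds change, and that C6-C9 reaches half of its change at 49% of that stretch. On the sequence: the blind forecast that C6-C9 would change before C9-N8 along the path has the numbers leaning against it: they put C9-N8 ahead, though not by enough on every measure for a firm call.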